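Which groups sit on the reacting atoms of `CC[C@@:3]1(C=O)[CH2:4][C:6](=O)[O:9]1>>CC[C:3](C=O)=[CH2:4].O=[C:6]=[O:9]`? C3 carries an ethyl group and a formyl group and is bonded to the ring oxygen O9. C4 is a methylene between C3 and C6, and C6 is the carbonyl carbon of the lactone. The ring of the reactant holds four atoms. The step drawn here, read from left to right, is a loss of carbon dioxide from a beta-lactone ([2+2] cycloreversion to an alkene). Read from the drawing, C4-C6 breaks and C3-O9 breaks. In the same step C4-C3 rises to a double bond and O9-C6 rises to a double bond.

How hard should it be to break this ring? The forecaster pictured a polar saddle point with positive charge building on C3. It reasoned that the ethyl group would stabilise that charge and lower the barrier. It reasoned that the formyl group would destabilise the charge and push the barrier back up. It expected conjugation with the forming double bond to give back part of that cost. The opening of the ring should lower the climb further.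

And the energy of the whole step? The forecaster reasoned that two strong bonds would be traded for a carbon-carbon double bond and a second carbonyl in the released carbon dioxide. It expected the loss of the ring to add to that gain, and the step should be clearly downhill in electronic energy.

How high is the climb? What follows is electronic energy at ωB97M-V/def2-TZVP on geometries from B3LYP-D3(BJ)/def2-SVP in the gas phase wherever nothing else is named, with each barrier counted from the reactant at its lowest located minimum. The calculation finds a barrier of 41.4 kcal/mol in electronic energy above the reactant at its lowest located minimum at ωB97M-V/def2-TZVP//B3LYP-D3(BJ)/def2-SVP in the gas phase. On the height of this saddle point, the blind forecast of 38.0 kcal/mol for the barrier in electronic energy above the reactant at its lowest located minimum at ωB97M-V/def2-TZVP//B3LYP-D3(BJ)/def2-SVP in the gas phase came out 3.4 kcal/mol too low.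

Where else can the count start? The reactant end of the path itself is a starting point of its own. That start yields a barrier of 40.6 kcal/mol in electronic energy above the minimum at the reactant end of the path at ωB97M-V/def2-TZVP//B3LYP-D3(BJ)/def2-SVP in the gas phase.

What do other levels make of the same saddle point? On the geometries optimised at B3LYP-D3(BJ)/def2-SVP, the saddle point's and those of the minima on both sides, the barrier in electronic energy above the reactant at its lowest located minimum in the gas phase comes to 35.3 kcal/mol at B3LYP-D3(BJ)/def2-SVP, 44.8 kcal/mol at M06-2X/6-31G(d), 40.3 kcal/mol at PBE0-D3(BJ)/def2-SVP, 42.9 kcal/mol at ωB97X-D/def2-SVP and 41.4 kcal/mol at ωB97M-V/def2-TZVP. The geometry's own level now serves as the reference for three shifts. Set against B3LYP-D3(BJ)/def2-SVP, PBE0-D3(BJ)/def2-SVP//B3LYP-D3(BJ)/def2-SVP raises the barrier, counted from the reactant at its lowest located minimum, by 5.0 kcal/mol, both in electronic energy in the gas phase. Next, set against B3LYP-D3(BJ)/def2-SVP, ωB97X-D/def2-SVP//B3LYP-D3(BJ)/def2-SVP raises the barrier, counted from the reactant at its lowest located minimum, by 7.6 kcal/mol, both in electronic energy in the gas phase. Finally, set against B3LYP-D3(BJ)/def2-SVP, M06-2X/6-31G(d)//B3LYP-D3(BJ)/def2-SVP raises the barrier, counted from the reactant at its lowest located minimum, by 9.6 kcal/mol, both in electronic energy in the gas phase.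

Does a surrounding medium change the climb? Two media come in, each through two continuum models. Going from the gas phase to a conductor-like polarizable continuum model of toluene at B3LYP-D3(BJ)/def2-SVP, in electronic energy, lowers the barrier, counted from the reactant at its lowest located minimum, by 1.2 kcal/mol. Going from the gas phase to the SMD (solvation model based on density) continuum model of toluene at B3LYP-D3(BJ)/def2-SVP, in electronic energy, lowers the barrier, counted from the reactant at its lowest located minimum, by 1.3 kcal/mol. Going from the gas phase to a conductor-like polarizable continuum model of acetonitrile at B3LYP-D3(BJ)/def2-SVP, in electronic energy, lowers the barrier, counted from the reactant at its lowest located minimum, by 2.5 kcal/mol. Going from the gas phase to the SMD (solvation model based on density) continuum model of acetonitrile at B3LYP-D3(BJ)/def2-SVP, in electronic energy, lowers the barrier, counted from the reactant at its lowest located minimum, by 2.7 kcal/mol.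

Where does the step lead? C3 and C4 sit in `C=C(C=O)CC`, C6 and O9 in `O=C=O`. The calculation assigns the step a -13.0 kcal/mol reaction energy in electronic energy between the minima at the two ends of the path at ωB97M-V/def2-TZVP//B3LYP-D3(BJ)/def2-SVP in the gas phase. The geometry's own level has a -16.3 kcal/mol reaction energy in electronic energy between the minima at the two ends of the path at B3LYP-D3(BJ)/def2-SVP in the gas phase. A third figure for the step is a -11.8 kcal/mol reaction energy in electronic energy between the separate, relaxed molecules of the two sides at ωB97M-V/def2-TZVP//B3LYP-D3(BJ)/def2-SVP in the gas phase. As for the energy of the whole step, the blind forecast of -14.0 kcal/mol for the reaction energy in electronic energy between the separate, relaxed molecules of the two sides at ωB97M-V/def2-TZVP//B3LYP-D3(BJ)/def2-SVP in the gas phase came out 2.2 kcal/mol too low.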